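The groups around the reacting atoms can be read straight off the drawing: `C[C:5](=O)[N:2](C)/[C:6](C)=[N:3]/c1ccc(C#N)cc1>>C[C:5](=O)[N:3](c1ccc(C#N)cc1)/[C:6](C)=[N:2]/C`. The step drawn here, read from left to right, is a 1,3-shift of an acyl group between the two nitrogens of an amidine.

In the molecule on the left, N2 has three single bonds: one to a methyl group, one to C5 and one to C6. C5 is the carbonyl carbon of an acetyl group, and its other partners are that group's methyl carbon and its oxygen. C6 is the carbon between the two nitrogens; it bears a methyl group of its own and is joined to N3 by a double bond. N3 bears a phenyl ring with a cyano group at the para position. N2 and N3 are not bonded to each other, and C6 stands between them.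

At the acyl carbon, C5-N3 forms and C5-N2 breaks, and C5 passes from N2 to N3. Within the amidine, N2-C6 rises to a double bond and C6-N3 drops to a single bond. The molecule on the right is an isomer of the one on the left. Its acetyl group stands on the nitrogen that carries the aryl ring, and its imine nitrogen is the one with the methyl group.

The structures are the gas-phase ones throughout, and a solvent model is laid on them in single-point calculations; a barrier is counted from the reactant at its lowest located minimum; every barrier here is an electronic energy at B3LYP-D3(BJ)/def2-SVP. This step has a barrier of 30.4 kcal/mol in the gas phase and one of 28.7 kcal/mol in a conductor-like polarizable continuum model of toluene: the change of medium shifts the barrier by -1.7 kcal/mol. With 86 steps of this class counted, the shifts centre on a median of -1.1 kcal/mol, with eight of ten inside -2.0 kcal/mol to -0.4 kcal/mol; this step belongs to those counted and lies within that span. Where a further step of this class comes in, the class's rule gives that step's barrier in the conductor-like model of toluene as the one in the gas phase less 1.1 kcal/mol, the margin being 0.9 kcal/mol, the span's greatest distance from the median; such a margin leaves the continuum model's own error aside; more than half of the median shift is margin here (0.9 kcal/mol of 1.1 kcal/mol): the direction carries to a further step, the size much less so. Carried out on this step, the rule gives 30.4 kcal/mol less 1.1 kcal/mol, that is 29.3 kcal/mol; the barrier computed in the conductor-like model of toluene is 28.7 kcal/mol, so that 0.6 kcal/mol lies between the two, inside the margin; without the 1.1 kcal/mol of the rule the gap is 1.7 kcal/mol.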